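Which groups sit on the reacting atoms? The reaction as drawn is `C[C:9]([CH3:10])=[C:4](C)[N-:7][N+:5]#[C:2]c1ccoc1>>C[C:9](=[CH2:10])/[C:4](C)=[N:7]\[N:5]=[CH:2]\c1ccoc1`. C2 carries a furan ring, and C10 is the carbon of a methyl group on C9, with H10 among its hydrogens. A second methyl group stands on C9, and a third on C4.

The step drawn here, read from left to right, is a [1,6] shift of hydrogen from a methyl group, cis to the dipole on the far carbon of the vinyl group, to the nitrile carbon of an N-vinyl nitrile imine, giving an azine. This shift is one of two rival steps of this nitrile imine, and this calculation does not show it to beat the other, ring closure to a 4H-pyrazole.

What is each molecule? On the left stands the nitrile imine `C[C:9]([CH3:10])=[C:4](C)[N-:7][N+:5]#[C:2]c1ccoc1`, neutral overall, with a formal negative charge on N7, a formal positive charge on N5 and a triple bond N5-C2. On the right stands the azine `C=C(C)/C(C)=N\N=C\c1ccoc1`, an isomer of it that carries no formal charges.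

Which bonds are new on the product side, and which are gone? H10-C2 is the new bond, and H10-C10 is lost. C10-C9 rises to a double bond, which makes C10 a methylene end. C4-N7 also rises to a double bond, and C9-C4 drops to a single bond. N5-C2, triple on the left, is drawn double on the right, where C2 bears the former H10.

For both reaction energies the reactant side's energy is taken off the product side's: a difference between the reactant and the product, each at its lowest located minimum; the geometries, the harmonic frequencies and the energies all come from one level, B3LYP-D3(BJ)/def2-SVP in the gas phase; throughout this class one molecule becomes another; free energies are for ideal gases at 298.15 K, each species at 1 atm; the entropy term of a correction is minus that temperature times the change of entropy, so a loss of entropy gives it a plus sign.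

A correction of +1.2 kcal/mol leads from this step's reaction energy of -20.1 kcal/mol in electronic energy to -18.9 kcal/mol in free energy.

The number of molecules stays the same, so translation and nearly all rotation carry over: the entropy term alone comes to +1.1 kcal/mol; the rest of the correction, +0.1 kcal/mol, is zero-point energy and thermal enthalpy.

For the 17,607 computed steps of whatever class in which one molecule becomes another, the largest with 26 non-hydrogen atoms, the median of the corrections is +0.1 kcal/mol and four in five fall between -1.6 kcal/mol and +3.1 kcal/mol; a step of an unknown class can go by the rule by the count of molecules: its electronic reaction energy alone, with a margin of 3.0 kcal/mol.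

In this class by itself 99 steps are counted: a median correction of +1.4 kcal/mol, with four in five from +0.6 kcal/mol to +2.5 kcal/mol; this step lies inside that range.

The class's own rule puts the reaction energy in free energy of a further step of the class at its electronic reaction energy plus 1.4 kcal/mol, margin 1.1 kcal/mol, that range's farthest reach from its median, which covers at least four in five of the counted steps; the margins told here describe the correction's spread, not the reaction energy's accuracy; this class's margin exceeds half of its median correction (1.1 kcal/mol against 1.4 kcal/mol): four in five counted steps are corrected the same way, by anything from +0.6 kcal/mol to +2.5 kcal/mol, so the class's rule gives the sign rather than the amount.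

This step by the count of molecules: -20.1 kcal/mol unchanged, against -18.9 kcal/mol from the calculation, a gap of 1.2 kcal/mol, inside the count's margin of 3.0 kcal/mol.

Worked with the class's median, -20.1 kcal/mol plus 1.4 kcal/mol comes to -18.7 kcal/mol, which lies 0.2 kcal/mol from the computed -18.9 kcal/mol, inside the class's margin of 1.1 kcal/mol; here the class's rule comes nearer. This step's electronic reaction energy is better taken from ωB97M-V/def2-TZVP, which on the same geometries gives -27.5 kcal/mol.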